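`C[C@H:2]1[CH:8]=[C:7](c2cccc([N+](=O)[O-])c2)[CH2:9][N:6]=[N:3]1`

In the step as drawn, C2 carries a methyl group and one hydrogen, C9 is a methylene carbon, and C7, bonded to C9, carries a nitrophenyl ring with its nitro group in the meta position: `C[C@H:2]1[CH:8]=[C:7](c2cccc([N+](=O)[O-])c2)[CH2:9][N:6]=[N:3]1>>C/[CH:2]=[CH:8]\[C:7](c1cccc([N+](=O)[O-])c1)=[CH2:9].[N:6]#[N:3]`. The step drawn here, read from left to right, is a retro-Diels-Alder loss of dinitrogen from a 3,6-dihydropyridazine to a diene.

The reactant is one six-membered ring of four carbons and two nitrogens. In that ring, C2 is singly bonded to N3, N3 is double-bonded to N6, N6 is singly bonded to C9, C9 is singly bonded to C7, C7 is double-bonded to C8, and C8 is singly bonded to C2. C8 carries one hydrogen, and C2 is a stereocentre with a defined configuration.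

The product side has two separate molecules. One is dinitrogen, made up of N3 and N6. The other is an open-chain diene, with C2, C8, C7 and C9 in a row and C9 as its methylene end. Two bonds break, C2-N3 and C9-N6, and the ring opens at both places. No bond joins two atoms that were unconnected in the reactant. C2-C8 rises to a double bond, C7-C9 rises to a double bond, and C8-C7 drops to a single bond. N6-N3, double in the ring, is triple in dinitrogen. The stereocentre at C2 is gone, and the C2-C8 double bond is drawn cis, with the methyl group and C7 on the same side.

Only the level of the energy changes: the geometries are those of B3LYP-D3(BJ)/def2-SVP; a reaction energy is the difference between the separate, relaxed molecules of the two sides; the energies are electronic, in the gas phase. This step's reaction energy reads -34.6 kcal/mol at M06-2X/def2-TZVP and -33.6 kcal/mol at ωB97M-V/def2-TZVP: the reaction energy shifts by +1.0 kcal/mol. For this class (345 counted steps), the shift has its median at +1.1 kcal/mol; +0.6 kcal/mol to +1.8 kcal/mol holds eight of ten; among those counted, this step lies inside that span. For a further step in this class, the estimate of the reaction energy at ωB97M-V/def2-TZVP is the value at M06-2X/def2-TZVP plus 1.1 kcal/mol, give or take 0.7 kcal/mol (how far the span above reaches from its median); the margin tells how well the one level can stand in for the other in this class, not how accurate either is. Applied to this step, the rule turns -34.6 kcal/mol into -33.5 kcal/mol (plus 1.1 kcal/mol); the value computed at ωB97M-V/def2-TZVP is -33.6 kcal/mol; the difference, 0.1 kcal/mol, is inside the margin.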